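Let us start with what is drawn on the board. The diene is `Cl[C:1]1=[CH:3][CH:4]=[CH:9]C1`, a five-membered ring with a chlorine on C1 and plain hydrogens on C3, C4 and C9. Its partner is `O=C[C:5](F)=[CH2:2]`, where C5 carries both a fluorine and the aldehyde group, and C2 is a bare methylene end. In the product `O=C[C@:5]1(F)[C@H:9]2C[C@:1](Cl)([CH:3]=[CH:4]2)[CH2:2]1` we find two new bonds: C1-C2 forms and C9-C5 forms. C1-C3 drops to a single bond, C4-C9 drops to a single bond, C2-C5 drops to a single bond, and C3-C4 rises to a double bond. The reacting atoms close a ring of six atoms at the saddle point, and the path we look at is the endo one with the enal s-cis.

What would one say with no computer at hand? The forecaster reasoned that the aldehyde group and the fluorine on the same carbon should pull electrons out of the alkene and make it an eager partner. It thought that the ring should keep the diene ready in its reactive shape, and that the chlorine should neither help nor hurt to any degree. The forecaster expected some extra cost from the fully substituted fluorinated carbon and from the chlorine at the bridgehead. For the reaction energy it argued that trading two pi bonds for two sigma bonds should release a good deal of energy.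

Now we need a convention: what follows is electronic energy at ωB97M-V/def2-TZVP on geometries from B3LYP-D3(BJ)/def2-SVP in the gas phase wherever nothing else is named, with each barrier counted from the separated molecules. For the climb to the saddle point the calculation finds a 13.7 kcal/mol barrier in electronic energy above the separated molecules at ωB97M-V/def2-TZVP//B3LYP-D3(BJ)/def2-SVP in the gas phase. The blind forecast of 13.0 kcal/mol for the barrier in electronic energy above the separated molecules at ωB97M-V/def2-TZVP//B3LYP-D3(BJ)/def2-SVP in the gas phase lies 0.7 kcal/mol under the calculated value and counts as a hit. On the far side of the hill we get a -32.9 kcal/mol reaction energy in electronic energy between the separate, relaxed molecules of the two sides at ωB97M-V/def2-TZVP//B3LYP-D3(BJ)/def2-SVP in the gas phase. As for that quantity, the blind forecast of -26.0 kcal/mol for the reaction energy in electronic energy between the separate, relaxed molecules of the two sides at ωB97M-V/def2-TZVP//B3LYP-D3(BJ)/def2-SVP in the gas phase lies 6.9 kcal/mol over the calculated value.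

From where do we count? If we let the two molecules settle against each other and start there, the same saddle point comes with an 18.8 kcal/mol barrier in electronic energy above the complex of the two partners at ωB97M-V/def2-TZVP//B3LYP-D3(BJ)/def2-SVP in the gas phase. On the geometry's own surface, counted from the complex of the two partners the barrier in electronic energy at B3LYP-D3(BJ)/def2-SVP in the gas phase is 7.5 kcal/mol higher than counted from the separated molecules. The depth of the complex is no sharp number here: in a double-zeta basis close partners borrow each other's basis functions, and that lowers both the complex and the transition state by a few kcal/mol against the separated molecules.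

Next we keep the structures and change the method: with the saddle point and the minima on both sides kept as optimised at B3LYP-D3(BJ)/def2-SVP, the barrier in electronic energy above the separated molecules in the gas phase comes to 7.2 kcal/mol at B3LYP-D3(BJ)/def2-SVP, 9.4 kcal/mol at M06-2X/6-31G(d), 16.0 kcal/mol at ωB97X-D/def2-TZVP and 13.7 kcal/mol at ωB97M-V/def2-TZVP. Taking one of these against the geometry's own level, set against B3LYP-D3(BJ)/def2-SVP, ωB97X-D/def2-TZVP//B3LYP-D3(BJ)/def2-SVP raises the barrier, counted from the separated molecules, by 8.8 kcal/mol, both in electronic energy in the gas phase. Finally we wrap a continuum around the molecules, where going from the gas phase to the SMD (solvation model based on density) continuum model of acetonitrile at B3LYP-D3(BJ)/def2-SVP, in electronic energy, moves the barrier, counted from the separated molecules, by 0.2 kcal/mol, which counts as about the same. For the other solvent, going from the gas phase to the SMD (solvation model based on density) continuum model of toluene at B3LYP-D3(BJ)/def2-SVP, in electronic energy, moves the barrier, counted from the separated molecules, by 0.5 kcal/mol, which counts as about the same.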